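In the alkyne `N#Cc1cccc([C:1]#[CH:7])c1`, the internal carbon C1 bears a benzene ring, which carries a cyano group meta to the alkyne, and the terminal carbon C7 bears one hydrogen. In the partner `C[S:6][OH:5]`, sulfur S6 bears a methyl group and O5, and O5 bears the hydrogen H5. The reaction as drawn is `N#Cc1cccc([C:1]#[CH:7])c1.C[S:6][OH:5]>>C[S@:6]([C:1](c1cccc(C#N)c1)=[CH2:7])=[O:5]`. The step drawn here, read from left to right, is a syn addition of a sulfenic acid to an alkyne over five centres, giving the vinyl sulfoxide. Two bonds form and one breaks. The bond O5-H5 breaks, H5 passes to the terminal carbon in the new bond C7-H5, and sulfur attaches to the ring-bearing carbon in the new bond C1-S6. In the product `C[S@:6]([C:1](c1cccc(C#N)c1)=[CH2:7])=[O:5]`, C7-C1 is drawn as a double bond, where the alkyne has a triple bond. C7 is now a methylene end with two hydrogens, C1 bears sulfur and the benzene ring, and S6 bears the methyl group, C1 and a doubly bound O5.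

Geometries from B3LYP-D3(BJ)/def2-SVP; on them electronic energies in the gas phase, barriers from the separated molecules. 13.4 kcal/mol at B3LYP/def2-SVP, 6.2 kcal/mol at B3LYP-D3(BJ)/def2-SVP: this step's barrier moves by -7.2 kcal/mol between the two. The median move among 338 steps of its class computed alike is -6.4 kcal/mol; eight of ten are found in the span from -9.1 kcal/mol to -5.1 kcal/mol: this step lies inside that span. For a next step computed alike, put the B3LYP-D3(BJ)/def2-SVP barrier at the B3LYP/def2-SVP barrier plus the class's median, allowance 2.7 kcal/mol: in eight of ten cases or more a counted step stayed within the allowance. Left as they are, this step's two barriers are 7.2 kcal/mol apart; after the median is added the sum, 7.0 kcal/mol, stands 0.8 kcal/mol away, within the allowance. This step belongs to the 338 steps counted.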